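Read as drawn, the reaction `O=[S:9]1(=O)[CH2:8][CH:5]=[CH:6][C@@H:1]1c1cccc(F)c1>>O=[S:9]=O.Fc1cccc(/[CH:1]=[CH:6]\[CH:5]=[CH2:8])c1` places a sulfonyl group and a meta-fluorophenyl group on or next to its reacting atoms. As drawn, from left to right, this step is a cheletropic loss of sulfur dioxide from a 3-sulfolene to a diene.

The reactant `O=[S:9]1(=O)[CH2:8][CH:5]=[CH:6][C@@H:1]1c1cccc(F)c1` is a five-membered ring made of S9, C8, C5, C6 and C1. S9 is the sulfur of the sulfonyl group: it carries two doubly bonded oxygen atoms, and its two ring bonds run to C8 and C1. These two carbons differ. C8 is a methylene carbon, with two hydrogens, and its ring neighbours are S9 and C5. C1 bears one hydrogen and the aryl group, and its ring neighbours are S9 and C6. C1 is also the one stereocentre of the reactant. On the aryl ring, the fluorine stands meta to the ring carbon that is attached to C1. The remaining two ring atoms, C5 and C6, each carry one hydrogen and are joined by the ring's double bond, with C5 next to C8 and C6 next to C1. The aryl group thus stands on one flank of the sulfur, and the other flank carries hydrogens alone.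

Two bonds break: C8-S9 and C1-S9. S9 then has its two oxygen atoms as its sole partners, and it stands apart as sulfur dioxide, `O=S=O`. In the carbon chain, C5-C6 drops to a single bond. C8-C5 rises to a double bond, and so does C6-C1. No bond to the aryl ring and no bond to oxygen stands among the bonds that change. The diene `[CH2:8]=[CH:5]/[CH:6]=[CH:1]\c1cccc(F)c1` is an open chain: C8 is now a terminal methylene, C1 is no longer a stereocentre and bears the aryl group and one hydrogen, and the aryl group and C5 stand cis across C6-C1.

Counted from the reactant at its lowest located minimum; in this class one molecule passes through the saddle point; all at B3LYP-D3(BJ)/def2-SVP, geometries and harmonic frequencies too, as an ideal gas at 298.15 K and 1 atm. The Gibbs free energy of activation is the electronic barrier plus the changes in zero-point energy and thermal enthalpy, plus the entropy term, which is minus the temperature times the change in entropy. In electronic energy 19.2 kcal/mol, in free energy 17.2 kcal/mol: this reaction's correction comes to -2.0 kcal/mol. By itself the entropy term is -0.5 kcal/mol: on one molecule's way to the saddle point, translation and nearly all rotation stay as they were. Four in five of 488 counted reactions of the class show a correction from -3.3 kcal/mol to -1.8 kcal/mol, median -2.6 kcal/mol; here it lies inside that range. What to try on a further reaction of the class: take off 2.6 kcal/mol, allow a margin of 0.8 kcal/mol; at least four cases in five stayed inside that. For this reaction the median correction gives 16.6 kcal/mol, the computed barrier 17.2 kcal/mol: a gap of 0.6 kcal/mol, inside the margin.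

How often such an estimate holds was counted on some computed cases of the class; for further cases it may hold less often.

On the same geometries the more reliable ωB97M-V/def2-TZVP gives this step an electronic barrier of 34.7 kcal/mol.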